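Notes to self, ring expansion of `[H]/[N:5]=[N:3]/[CH:9]1CC(C)(C)[C:8]1=O` to `CC1(C)CC=NNC1=O`.

On seeing the structures, the forecaster pictured an acyl group moving across the diazene unit, from the ring carbon to the far nitrogen. What the drawings say is plain enough. In the reactant C8 is the carbonyl carbon of a four-membered ring and C9 is its ring neighbour, which carries the diazene through N3. N5 is the outer nitrogen and bears a hydrogen. On the way to the product N5-C8 forms and C8-C9 breaks, so the four-membered ring opens and a six-membered ring closes. The reacting atoms C8, C9, N3 and N5 make a ring of four at the transition state.

The forecaster reasoned that the lone pair on N5 would attack C8, and that the carbonyl group would make C8 a good target for it. It reasoned that the small ring would let go of C8-C9 more easily than an open ketone would. Against that, the forecaster thought the reach of N5 to C8 should be awkward, so a tight four-centred arrangement was expected to keep the barrier up. The forecaster argued that the energy released on ring opening and amide formation should pull the barrier back down again. Since bond making and bond breaking were thought to be coupled, the forecaster expected a transition state in the middle of the path. It pictured C8-C9 as stretched there, and it expected N5-C8 to be still long.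

Now the calculation, geometry before energy. The saddle point it finds has lengths of 2.19 Å for N5-C8 and 2.13 Å for C8-C9 at the transition state. For reference, the starting ring has C8-C9 at 1.56 Å at the reactant end of the path, and the finished amide link has N5-C8 at 1.38 Å at the product end of the path. A note on definitions for what comes next: charges are IAO charges and bond orders are Wiberg bond orders in the IAO basis, at B3LYP-D3(BJ)/def2-SVP. The calculation gives a bond order of 0.28 for N5-C8 at the transition state and a bond order of 0.33 for C8-C9. On how far the two bonds have come, the two forming and breaking bonds have made 43% of their change in bond order on average. As for the shape of the path, the path runs in one stage.

Convention for the energies: what follows is electronic energy at M06-2X/def2-TZVP on geometries from B3LYP-D3(BJ)/def2-SVP in the gas phase wherever nothing else is named, with each barrier counted from the minimum at the reactant end of the path. The calculation gives a barrier of 36.6 kcal/mol in electronic energy above the minimum at the reactant end of the path at M06-2X/def2-TZVP//B3LYP-D3(BJ)/def2-SVP in the gas phase. The other end of the path lies at a reaction energy of -44.7 kcal/mol in electronic energy between the minima at the two ends of the path at M06-2X/def2-TZVP//B3LYP-D3(BJ)/def2-SVP in the gas phase.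

Item by item, then. On the position of the saddle point: the blind forecast that the transition state would be central holds: the saddle point is central. On the breaking bond: the blind forecast of 2.05 Å for C8-C9 at the transition state came out 0.08 Å too short, which counts as a hit. On the forming bond: the forecast of 1.90 Å for N5-C8 came out 0.29 Å too short. On the barrier: the blind forecast of 31.0 kcal/mol for the barrier in electronic energy above the minimum at the reactant end of the path at M06-2X/def2-TZVP//B3LYP-D3(BJ)/def2-SVP in the gas phase came out 5.6 kcal/mol too low.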